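A: Start with the groups in the drawing: `CO[C:6]1=[CH:11][C@@H:2]2[C:5](=O)[O:1][C@H:3]1[C:9](C(F)(F)F)=[CH:4]2>>O=[C:5]=[O:1].CO[c:6]1[cH:3][c:9](C(F)(F)F)[cH:4][cH:2][cH:11]1`. C3 carries O1 and stands between C6, which bears the methoxy group, and C9, which bears the trifluoromethyl group. C2 carries the carbonyl carbon C5 and has C4 and C11 as its ring neighbours.

B: What has to change?

A: C2-C5 breaks and C3-O1 breaks. C5 and O1 leave with the carbonyl oxygen as carbon dioxide, and the six-membered ring of the reactant becomes a benzene ring.

B: As drawn, from left to right, this step is a retro-Diels-Alder loss of carbon dioxide from the bicyclic adduct of a 2-pyrone and an alkyne.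

A: Now the barrier. The forecaster reasoned that C3-O1 should break with ionic character. It reasoned that the methoxy group on C6 should stabilise the positive character developing at C3, which is probably mistaken, since C6 is the middle carbon of the allyl unit C3-C6-C11 and a donor there cannot reach that charge by resonance.

B: And the trifluoromethyl group on C9?

A: On the forecaster's reasoning it should pull the other way, but the forecaster judged that its effect on the transition state would be slight. The forecaster concluded that the methoxy group should bring the barrier down.

B: And the energy of the whole step?

A: The forecaster expected the driving force to come from the ring gaining a sextet and from two carbon-oxygen double bonds in the leaving molecule.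

B: Then let us go to the calculation.

A: The level is ωB97M-V/def2-TZVP//B3LYP-D3(BJ)/def2-SVP in the gas phase and the energies are given in electronic energy, unless something else is named; a barrier is counted from the reactant at its lowest located minimum. The step faces a barrier in electronic energy above the reactant at its lowest located minimum at ωB97M-V/def2-TZVP//B3LYP-D3(BJ)/def2-SVP in the gas phase that comes to 25.5 kcal/mol.

B: How does that stand against the forecast?

A: Concerning the height, the blind forecast of 27.0 kcal/mol for the barrier in electronic energy above the reactant at its lowest located minimum at ωB97M-V/def2-TZVP//B3LYP-D3(BJ)/def2-SVP in the gas phase was 1.5 kcal/mol too high, which counts as a hit.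

B: Now add the zero-point energy.

A: That gives a barrier in electronic energy with zero-point energy above the reactant at its lowest located minimum at ωB97M-V/def2-TZVP//B3LYP-D3(BJ)/def2-SVP in the gas phase that comes to 23.4 kcal/mol.

B: And enthalpy?

A: The step then shows a barrier in enthalpy above the reactant at its lowest located minimum at ωB97M-V/def2-TZVP//B3LYP-D3(BJ)/def2-SVP in the gas phase that comes to 23.6 kcal/mol.

B: What is the free energy of activation?

A: It is the difference in free energy between the transition state and the reactant, the quantity that enters the rate constant. The harmonic treatment yields a barrier in free energy (harmonic, 1 atm) above the reactant at its lowest located minimum at ωB97M-V/def2-TZVP//B3LYP-D3(BJ)/def2-SVP in the gas phase that comes to 22.8 kcal/mol.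

B: And the low modes?

A: Their treatment after Grimme yields a barrier in free energy (low modes after Grimme, 1 atm) above the reactant at its lowest located minimum at ωB97M-V/def2-TZVP//B3LYP-D3(BJ)/def2-SVP in the gas phase that comes to 23.0 kcal/mol.

B: What about the standard state?

A: The harmonic modes come to a barrier in free energy (harmonic, 1 M) above the reactant at its lowest located minimum at ωB97M-V/def2-TZVP//B3LYP-D3(BJ)/def2-SVP in the gas phase that comes to 22.8 kcal/mol. The Grimme treatment comes to a barrier in free energy (low modes after Grimme, 1 M) above the reactant at its lowest located minimum at ωB97M-V/def2-TZVP//B3LYP-D3(BJ)/def2-SVP in the gas phase that comes to 23.0 kcal/mol.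

B: Where does the step lead?

A: The path ends with a reaction energy of -52.0 kcal/mol in electronic energy between the minima at the two ends of the path at ωB97M-V/def2-TZVP//B3LYP-D3(BJ)/def2-SVP in the gas phase. It also has a reaction energy of -57.1 kcal/mol in electronic energy between the minima at the two ends of the path at B3LYP-D3(BJ)/def2-SVP in the gas phase. The products reach a reaction energy of -43.3 kcal/mol in electronic energy between the separate, relaxed molecules of the two sides at ωB97M-V/def2-TZVP//B3LYP-D3(BJ)/def2-SVP in the gas phase. The blind forecast of -42.0 kcal/mol for the reaction energy in electronic energy between the separate, relaxed molecules of the two sides at ωB97M-V/def2-TZVP//B3LYP-D3(BJ)/def2-SVP in the gas phase was 1.3 kcal/mol too high, which counts as a hit.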